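`CO[C:6]([O:1][CH2:8][C:5](COC(C)=O)=[CH2:7])=[CH2:9]`

The bonds at stake are C9-C7 and O1-C8, and the reaction as drawn is `CO[C:6]([O:1][CH2:8][C:5](COC(C)=O)=[CH2:7])=[CH2:9]>>CO[C:6](=[O:1])[CH2:9][CH2:7][C:5](COC(C)=O)=[CH2:8]`. C9-C7 forms between two methylene ends, and O1-C8 breaks. In the same step C6-O1 and C8-C5 rise to double bonds, and C9-C6 and C5-C7 drop to single bonds.

What is changed in this pair? The molecule `[CH2:7]=[C:5]([CH2:8][O:1][C:6](=[CH2:9])OC)COC(C)=O` carries an acetoxymethyl group on C5. The other member, `[CH2:9]=[C:6](OC)[O:1][CH2:8][C:5](=[CH2:7])c1ccncc1`, carries a 4-pyridyl group on that same atom, and the rest of the molecule is as before. C5 stands between C7, which takes up the new bond, and C8, whose bond to O1 breaks. The group therefore sits right next to both atoms at which a bond is made or broken.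

Two questions are open. How high is the barrier with each group on C5? And how far have the bonds come at the saddle point of each member?

The barrier comes to hand directly. Unless something else is named, an energy here is an electronic energy at ωB97M-V/def2-TZVP on geometries from B3LYP-D3(BJ)/def2-SVP in the gas phase and a barrier is counted from the reactant at its lowest located minimum. Going from the 4-pyridyl member to the acetoxymethyl member raises the barrier in electronic energy above the reactant at its lowest located minimum at ωB97M-V/def2-TZVP//B3LYP-D3(BJ)/def2-SVP in the gas phase by 1.2 kcal/mol, from 25.9 kcal/mol to 27.1 kcal/mol.

Now the transition states. In each member the reacting atoms form a ring of six atoms, boat in shape. The bond orders are of Wiberg's kind, in the IAO basis and the charges are IAO charges, at B3LYP-D3(BJ)/def2-SVP. The group on C5 stands one bond from C7: how far has C9-C7 come in each member? It stands one bond from C8 as well: how far has O1-C8 come? And what charges sit on C9, O1, C8 and C7? The two members are about the same in the share of its change in bond order that C9-C7 has made, the share of its change in bond order that O1-C8 has made, the charge on C9, the charge on O1, the charge on C8 and the charge on C7, all at the transition state.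

Which of the two bonds has moved further in the acetoxymethyl member? In the calculation, O1-C8 is further along than C9-C7 at the transition state of the acetoxymethyl member.

Where on the path does the saddle point lie? The transition state is early in both members.

Where does the step end? Each product has the ester group, with C6 doubly bonded to O1, and a double bond between C5 and C8. The reaction energy in electronic energy between the reactant and the product, each at its lowest located minimum at ωB97M-V/def2-TZVP//B3LYP-D3(BJ)/def2-SVP in the gas phase for the 4-pyridyl member, -37.2 kcal/mol, and that for the acetoxymethyl member, -37.7 kcal/mol, are about the same.

How do the two barriers compare at the level of the geometries? The barrier in electronic energy above the reactant at its lowest located minimum at B3LYP-D3(BJ)/def2-SVP in the gas phase for the 4-pyridyl member, 21.3 kcal/mol, and that for the acetoxymethyl member, 21.3 kcal/mol, are about the same.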